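`O=[C:6]1[CH:7]=[CH:3][C@@H:8]1C1CCC1`

Let us start with the ring on the left of the board. Take the four-membered carbon ring and walk around it with me. C6 carries the carbonyl oxygen. Its neighbour C7 has a double bond to C3, and C3 is bonded to C8. C8 bears one hydrogen and a cyclobutyl group, and it closes the ring through its bond to C6. So the carbonyl carbon and the substituted carbon are direct neighbours. Here is the step as drawn: `O=[C:6]1[CH:7]=[CH:3][C@@H:8]1C1CCC1>>O=[C:6]=[CH:7]/[CH:3]=[CH:8]/C1CCC1`.

What must change to get from left to right? You can read it off the drawing. C6-C8 breaks, and the ring is gone. C6-C7 rises to a double bond, and so does C3-C8. C7-C3 drops to a single bond. On the right you have an open chain, with the oxygen at one end and the cyclobutyl group at the other.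

The step drawn here, read from left to right, is an electrocyclic ring opening of a cyclobutenone to a vinylketene.

Now for today's topic. How high is the barrier? From which point do you count it? And does the number stay put when you change the level of theory?

We need a convention: energies are given in electronic energy at ωB97M-V/def2-TZVP//B3LYP-D3(BJ)/def2-SVP in the gas phase and a barrier is counted from the reactant at its lowest located minimum, unless something else is named. The step then has a barrier that comes to 27.9 kcal/mol above the reactant at its lowest located minimum, in electronic energy at ωB97M-V/def2-TZVP//B3LYP-D3(BJ)/def2-SVP in the gas phase.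

Is there another starting point? Yes, the path begins in a minimum of its own. From there you get a barrier that comes to 27.4 kcal/mol above the minimum at the reactant end of the path, in electronic energy at ωB97M-V/def2-TZVP//B3LYP-D3(BJ)/def2-SVP in the gas phase.

Now keep the geometries and change the level. The barrier in electronic energy above the reactant at its lowest located minimum in the gas phase, always with the saddle point and the minima on both sides as optimised at B3LYP-D3(BJ)/def2-SVP, comes to 25.1 kcal/mol at B3LYP-D3(BJ)/def2-SVP, 28.7 kcal/mol at ωB97X-D/6-311+G(d,p), 30.0 kcal/mol at ωB97X-D/def2-SVP, 28.1 kcal/mol at ωB97X-D/def2-TZVP and 27.9 kcal/mol at ωB97M-V/def2-TZVP.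

How far does each new level move from the level of the geometry? Take this one: going from B3LYP-D3(BJ)/def2-SVP to ωB97X-D/def2-SVP//B3LYP-D3(BJ)/def2-SVP, in electronic energy in the gas phase, raises the barrier, counted from the reactant at its lowest located minimum, by 4.9 kcal/mol. Here is the next one: going from B3LYP-D3(BJ)/def2-SVP to ωB97X-D/6-311+G(d,p)//B3LYP-D3(BJ)/def2-SVP, in electronic energy in the gas phase, raises the barrier, counted from the reactant at its lowest located minimum, by 3.6 kcal/mol. And the third? Going from B3LYP-D3(BJ)/def2-SVP to ωB97X-D/def2-TZVP//B3LYP-D3(BJ)/def2-SVP, in electronic energy in the gas phase, raises the barrier, counted from the reactant at its lowest located minimum, by 3.0 kcal/mol.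

Where does the step lead? The step shows a reaction energy of -5.6 kcal/mol between the minima at the two ends of the path, in electronic energy at B3LYP-D3(BJ)/def2-SVP in the gas phase. It has a reaction energy of -2.6 kcal/mol between the minima at the two ends of the path, in electronic energy at ωB97M-V/def2-TZVP//B3LYP-D3(BJ)/def2-SVP in the gas phase.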